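What should strike the eye in this drawing? `c1c(Cc2ccccn2)c(=O)oc2c1[c:5](OC)[cH:3][c:9](C1(CCCC1)CCCC)c2.F[C:7](F)F>>n1c(Cc2cc3c(oc2=O)=C[C:9]([C@H:3]([C:7](F)(F)F)[C:5]=3OC)C2(CCCC2)CCCC)cccc1`

The forecaster reasoned that the trifluoromethyl radical was strongly electrophilic and that it would react readily with an electron-rich arene.

Which bonds change? As drawn, the step is an attack of a small carbon radical on a carbon of a six-membered aromatic ring. In the drawing C3 carries a hydrogen and stands in the ring between C9 and C5. C5 bears the methoxy group. C9 bears the cyclopentane carbon that also holds the butyl chain. The bond C3-C7 forms. C9-C3 and C3-C5 each drop to a single bond in the product as drawn, where C3 bears its hydrogen and the trifluoromethyl group.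

How high should the free barrier be? The forecaster argued that the oxygen lone pair of the methoxy group would raise the electron density at C3. It reasoned that this density should help stabilise a polarised transition state. The alkyl substituent on C9 was thought to donate weakly. These polar effects should lower the electronic barrier. The forecaster expected a penalty from the approach past the quaternary carbon beside C3. The forecaster reasoned that the main term in free energy would be the entropy lost when two separate species joined. The forecaster concluded that the free barrier would be almost entirely entropic in origin.

How long should the forming bond be at the transition state? The forecaster reasoned that an exothermic step with a low electronic barrier should have an early transition state. It expected the forming C3-C7 bond to remain long there.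

Now the height of the climb. In what comes here, gas-phase free energy (low modes after Grimme, 298 K, 1 atm) is meant, measured from the isolated molecules. Both geometries and energies were produced by a neural network potential, OrbMol v2. This step has a barrier of 16.2 kcal/mol. The blind forecast of 13.0 kcal/mol for the barrier turned out 3.2 kcal/mol too low. For the whole step, the calculation arrives at a reaction energy of -3.4 kcal/mol, between the separate, relaxed molecules of the two sides. A single starting conformer stands behind the barrier.

How do the ring bonds look in the three pictures? The computation shows C9-C3 of length 1.41 Å at the start of the path and a C3-C5 distance of 1.38 Å in the path's first minimum. Next comes a C9-C3 distance of 1.44 Å at the saddle, with C3-C5 measuring 1.41 Å in the transition structure. Then stand a C9-C3 distance of 1.52 Å at the path's end and a C3-C5 distance of 1.50 Å at the end of the path.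

There remains the new bond. The computed structures show a C3-C7 separation of 1.54 Å at the path's product end and a C3-C7 distance of 2.17 Å in the transition state. The guess of 2.30 Å for C3-C7 lay 0.13 Å too long. The potential was trained to match ωB97M-V in def2-TZVPD. To agree with DFT on steps of this kind, the energy of the separated reactants was raised by four tenths of a kcal/mol.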